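The question is which bonds change in this step, what two kinds of calculation give for its barrier, where that places the step among its like, and what to allow on a next step of the same class. As drawn in `[H]/[N:5]=[C:3](\O)[N:4](C)[C:6](=O)O>>C/[N:4]=[C:3](\O)[NH:5][C:6](=O)O`, N4 bears a methyl group and the carboxyl carbon C6, C3 bears a hydroxyl group, and N5 bears one hydrogen. This step is classed by the bonds that change in it: a carbon-nitrogen bond forms, a carbon-nitrogen bond breaks, a carbon-nitrogen single bond becomes a double bond and a carbon-nitrogen double bond becomes a single bond; the other members are steps that start from one molecule, taken from two public data sets and computed anew, that share this pattern. Of a structure only the changing bonds, and which of them have an atom in common, decide on membership; 9 non-hydrogen atoms is the largest member's size. The reactant is one open-chain molecule in which C3 is bonded to both nitrogens, by a single bond to N4 and by a double bond to N5, so the two nitrogens stand one atom apart. The carboxyl group passes from N4 to N5. C6-N5 forms and N4-C6 breaks. N4-C3 rises to a double bond and C3-N5 drops to a single bond. At the saddle point the reacting atoms C3, N4, C6 and N5 form a ring of four atoms. New in the product are the bond from N5 to the carboxyl carbon and the double bond from C3 to N4: N5 now bears its hydrogen and the carboxyl group, and N4 bears the methyl group as its one substituent. Gas phase, electronic energies, barriers from the minimum at the reactant end of the path; the geometries come from B3LYP-D3(BJ)/def2-SVP. This step's barrier reads 37.6 kcal/mol at M06-2X/def2-TZVP and 36.3 kcal/mol at ωB97M-V/def2-TZVP, a move by -1.3 kcal/mol. That move has a median of -1.7 kcal/mol in its class (83 steps computed alike) and runs from -2.7 kcal/mol to -1.2 kcal/mol in eight of ten: this step lies inside that span. For a next step of this class computed alike, add the class's median to its barrier at M06-2X/def2-TZVP and allow 1.0 kcal/mol either way for the barrier at ωB97M-V/def2-TZVP: eight of ten or more of the counted steps lay inside. If nothing is added, this step's barrier at M06-2X/def2-TZVP is 1.3 kcal/mol off the one at ωB97M-V/def2-TZVP; adding the median gives 35.9 kcal/mol and leaves 0.4 kcal/mol: within the allowance. This step is one of the 83 steps counted.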